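Start with what sits on the reacting atoms, as drawn in `COC(=O)[C:3]#[N+:2][N-:7]C.C[CH:1]=[O:5]>>COC(=O)[C:3]1=[N:2][N:7](C)[C@H:1](C)[O:5]1`. The first molecule, `COC(=O)[C:3]#[N+:2][N-:7]C`, is a chain of three atoms, C3, N2 and N7, with a group at each end. C3 carries a methyl ester group, joined through the ester's carbonyl carbon, and has a triple bond to N2. N2 has no substituent: its neighbours are C3 and N7, and it carries the formal plus charge. N7 carries the formal minus charge and a methyl group. So the two ends of the chain are different, with an ester on the carbon end and a methyl on the nitrogen end. The second molecule is acetaldehyde, `C[CH:1]=[O:5]`. Its carbon, C1, bears a methyl group and a hydrogen and has a double bond to O5. O5 bears nothing else.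

The step drawn here, read from left to right, is a 1,3-dipolar cycloaddition of a nitrile imine to a carbonyl group.

Now the bookkeeping, as a chemist does it with a pencil. Two bonds form, C3-O5 and N7-C1. The aldehyde oxygen goes onto the carbon that holds the ester, and the aldehyde carbon goes onto the nitrogen that holds the methyl group. O5-C1 drops to a single bond. C3-N2 drops from a triple to a double bond. Nothing leaves: every atom of the two molecules turns up in the product, `COC(=O)[C:3]1=[N:2][N:7](C)[C@H:1](C)[O:5]1`.

Read round that product and the new ring is easy to see: C3, N2, N7, C1, O5 and back to C3, five atoms in all. Each ring atom can be checked against where it started. C3 keeps its ester group and now has a double bond to N2 and a single bond to O5. N2 still has no substituent. N7 keeps its methyl group and is now joined to C1 as well. C1 keeps its methyl group and its hydrogen, is bonded to both O5 and N7, and is drawn as a stereocentre. Both formal charges have gone from the drawing. At the saddle point the reacting atoms form a ring of five atoms.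

At B3LYP-D3(BJ)/def2-SVP in the gas phase: electronic energies, counted from the complex of the two partners; a bond's progress is the share made of its change in Wiberg bond order between the path's two ends. The step has a barrier of 13.2 kcal/mol and a reaction energy of -42.4 kcal/mol. The saddle point in numbers: C3-O5 2.08 Å (bond order 0.24) and N7-C1 2.22 Å (bond order 0.26). On the mean the two forming bonds have come 25% of their way at the saddle point; the 66 steps of its class computed alike show a median of 26%, eight of ten between 24% and 29%: this step lies at the lower edge of that span, within a point of its end. Cut in two at their median reaction energy, -43.4 kcal/mol, these steps stand so: the more downhill half has its saddle points at a median of 26%, the other half at 26%: within a point of each other: in this class the two halves do not part; this step is of the less downhill half. Three classes computed alike, in the order of their median reaction energies, each with that median and with the median of how far the bonds have come at its saddle points: this step's own class, 66 steps: -43.4 kcal/mol, 26%; 49 steps of the kind a 1,3-dipolar cycloaddition of a nitrile oxide to an imine: -33.2 kcal/mol, 24%; 47 steps of the kind an addition of a carboxylic acid to a carbodiimide over a ring of six, giving the O-acylisourea: -5.9 kcal/mol, 48%. A next step of this step's class has 3 points to allow for around the class's median: eight of ten or more of its steps keep within that.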